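What bonds change on the way across this step, `C[C@@H](c1ccc(Br)cc1)[CH:3]=[O+:9][BH-:5](C)C>>C[C@@H](c1ccc(Br)cc1)[CH2:3][O:9][B:5](C)C`?

The bond H5-C3 has to be made and the bond B5-H5 has to be broken. The step drawn here, read from left to right, is a hydride shift from boron to carbon in the Lewis adduct of a borane and a carbonyl compound.

Take the reactant from the boron end. B5 carries two methyl groups and H5, and it bears the formal negative charge. O9 links B5 to C3 and bears the formal positive charge. C3 is double-bonded to O9 and carries one hydrogen of its own, drawn without a label, and a carbon neighbour. That neighbour is a stereocentre with a methyl group, a hydrogen and a para-bromophenyl ring.

H5 passes from B5 to C3. C3-O9 drops to a single bond. In the product, C3 is a methylene carbon bonded to the former H5, its original hydrogen, O9 and the stereocentre. B5 there has three partners, two methyl carbons and O9, and the product as drawn bears no formal charges.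

Each barrier stands above the reactant at its lowest located minimum; barriers are told in electronic energy, at B3LYP-D3(BJ)/def2-SVP; a solvent model enters by single points alone, on the geometries optimised in the gas phase. This step's barrier stands at 15.4 kcal/mol in a conductor-like polarizable continuum model of acetonitrile and at 16.1 kcal/mol in the SMD (solvation model based on density) continuum model of acetonitrile, a shift of +0.7 kcal/mol with the change of model. Looking at all 257 counted steps of this class, eight of ten shifts lie from +0.3 kcal/mol to +0.8 kcal/mol, around a median of +0.6 kcal/mol; this step is one of the counted; it lies within that span. As for a further step of this class, the barrier in the SMD model of acetonitrile is estimated as the one in the conductor-like model of acetonitrile plus 0.6 kcal/mol; that estimate has a margin of 0.3 kcal/mol, the span's greatest distance from the median; no error of a continuum model is in that margin, only the spread of the shift. For the step at hand, 15.4 kcal/mol plus 0.6 kcal/mol gives 16.0 kcal/mol, and the calculation in the SMD model of acetonitrile has 16.1 kcal/mol, a distance of 0.1 kcal/mol, inside the margin; the barrier in the conductor-like model of acetonitrile, left as it is, lies 0.7 kcal/mol from the value computed in the SMD model of acetonitrile.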